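`CC/[CH:9]=[N+:6](/C)[O-:4].CC/[CH:1]=[CH:8]/C`

We have an ethyl group on C9 and a methyl group on N6 in one partner, and an ethyl group on C1 and a methyl group on C8 in the other: `CC/[CH:9]=[N+:6](/C)[O-:4].CC/[CH:1]=[CH:8]/C>>CC[C@@H:9]1[N:6](C)[O:4][C@H:1](CC)[C@H:8]1C`. Let us stay with the drawing for a moment. C9 and N6 are joined by a double bond, and so are C1 and C8. N6 carries the formal positive charge and O4 the formal negative charge, while C9, C1 and C8 each keep one hydrogen.

As drawn, from left to right, this step is a 1,3-dipolar cycloaddition of a nitrone to an alkene.

We can read the changes straight off the board. C9-C8 forms and O4-C1 forms. C9-N6 drops to a single bond, and C8-C1 drops to a single bond. The product ring has five atoms: C9, N6, O4, C1 and C8.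

What could we say from the structures alone? The forecaster reasoned that both new bonds would form in a single transition state. It reasoned that distorting both partners toward their product shapes would be the cost and that early attraction between dipole and alkene would repay part of it. The forecaster thought that the simple alkyl groups would give no electronic acceleration. It expected a barrier somewhat above that of a terminal alkene. One would expect the exchange of two pi bonds for two sigma bonds to release a great deal of energy. The forecaster judged that the three adjacent substituted ring carbons would give some of that gain back.

Before any energy goes on the board, we fix the terms: energies are given in electronic energy at ωB97M-V/def2-TZVP//B3LYP-D3(BJ)/def2-SVP in the gas phase and a barrier is counted from the separated molecules, unless something else is named. How high is the climb to the saddle point? The calculation finds a 16.3 kcal/mol barrier in electronic energy above the separated molecules at ωB97M-V/def2-TZVP//B3LYP-D3(BJ)/def2-SVP in the gas phase. Concerning that climb, the blind forecast of 19.0 kcal/mol for the barrier in electronic energy above the separated molecules at ωB97M-V/def2-TZVP//B3LYP-D3(BJ)/def2-SVP in the gas phase was 2.7 kcal/mol too high.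

Now we take the same geometries under other methods. With the saddle point and the minima on both sides kept as optimised at B3LYP-D3(BJ)/def2-SVP, the barrier in electronic energy above the separated molecules in the gas phase comes to 10.8 kcal/mol at B3LYP-D3(BJ)/def2-SVP, 16.1 kcal/mol at B3LYP-D3(BJ)/def2-TZVP, 17.7 kcal/mol at M06-2X/def2-TZVP, 17.9 kcal/mol at ωB97X-D/def2-TZVP and 16.3 kcal/mol at ωB97M-V/def2-TZVP. Next we set each of three methods against the method of the geometry itself. From B3LYP-D3(BJ)/def2-SVP to B3LYP-D3(BJ)/def2-TZVP//B3LYP-D3(BJ)/def2-SVP the barrier, counted from the separated molecules, rises by 5.3 kcal/mol; both barriers are in electronic energy in the gas phase. From B3LYP-D3(BJ)/def2-SVP to M06-2X/def2-TZVP//B3LYP-D3(BJ)/def2-SVP the barrier, counted from the separated molecules, rises by 6.9 kcal/mol; both barriers are in electronic energy in the gas phase. From B3LYP-D3(BJ)/def2-SVP to ωB97X-D/def2-TZVP//B3LYP-D3(BJ)/def2-SVP the barrier, counted from the separated molecules, rises by 7.1 kcal/mol; both barriers are in electronic energy in the gas phase.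

Let us turn to where the step leads. The calculation reaches a reaction energy that comes to -33.5 kcal/mol in electronic energy between the separate, relaxed molecules of the two sides at ωB97M-V/def2-TZVP//B3LYP-D3(BJ)/def2-SVP in the gas phase. The blind forecast of -28.0 kcal/mol for the reaction energy in electronic energy between the separate, relaxed molecules of the two sides at ωB97M-V/def2-TZVP//B3LYP-D3(BJ)/def2-SVP in the gas phase was 5.5 kcal/mol too high. We also note a reaction energy that comes to -22.6 kcal/mol in electronic energy between the minima at the two ends of the path at B3LYP-D3(BJ)/def2-SVP in the gas phase. We close on a reaction energy that comes to -28.3 kcal/mol in electronic energy between the minima at the two ends of the path at ωB97M-V/def2-TZVP//B3LYP-D3(BJ)/def2-SVP in the gas phase.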